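Read the bonds to be made and broken off the atom labels: `C[N:3]=[C:1]=O.C[C:9](=O)[OH:6]>>C[N:3]([C:1](=O)[OH:6])[C:9](C)=O`. The class of this step gathers steps that start from two molecules, drawn from a public data set and recomputed alike, in each of which, as here, a carbon-nitrogen bond forms, a carbon-oxygen bond forms, a carbon-oxygen bond breaks and a carbon-nitrogen double bond becomes a single bond. In the steps of one class the same bonds change and the same ones share an atom; the members have at most 10 non-hydrogen atoms.

For a synthetic chemist the job list is short: N3-C9 and C1-O6 have to be made, C9-O6 has to be broken, and the N3-C1 double bond drops to a single bond. One partner is methyl isocyanate, `C[N:3]=[C:1]=O`. Its N3 carries the methyl group and is double-bonded to C1, and C1 is double-bonded in turn to its oxygen. The other partner is acetic acid, `C[C:9](=O)[OH:6]`. Its carbonyl carbon C9 carries a methyl group, a doubly bound oxygen and the hydroxyl oxygen O6, and O6 carries the acid's one acidic hydrogen. The hydroxyl oxygen O6 changes carbons, passing from C9 to C1, while C9 goes onto N3. At the saddle point the reacting atoms N3, C1, O6 and C9 form a ring of four atoms. The product, `C[C:9](=O)[N:3](C)[C:1](=O)[OH:6]`, is a carbamic acid with an acetyl group on nitrogen: N3 now bears the methyl group, C1 and C9, C1 bears its doubly bound oxygen and the hydroxyl group, and C9 bears its methyl group and its doubly bound oxygen.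

Electronic energies in the gas phase, barriers from the separated molecules; both levels on geometries from B3LYP-D3(BJ)/def2-SVP. This step's barrier reads 41.0 kcal/mol at B3LYP/def2-SVP and 36.3 kcal/mol at B3LYP-D3(BJ)/def2-SVP, a move by -4.7 kcal/mol. In its class, 70 steps computed alike, the same change comes to -5.7 kcal/mol in the median and to between -7.2 kcal/mol and -4.4 kcal/mol in eight of ten: this step lies inside that span. The barrier at B3LYP/def2-SVP with the class's median added came within 1.5 kcal/mol of the barrier at B3LYP-D3(BJ)/def2-SVP in eight of ten or more of these steps: allow for as much on a next step of the class. If nothing is added, this step's barrier at B3LYP/def2-SVP is 4.7 kcal/mol off the one at B3LYP-D3(BJ)/def2-SVP; once the median is added the distance is 1.0 kcal/mol (the sum: 35.3 kcal/mol): within the allowance. This step is itself among the 70 steps counted.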